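Start with what sits on the atoms that react, in `CO[C:9]([C:6](C)=[CH2:2])=[CH2:8].FC(F)C[CH:3]=[O:1]>>CO[C:9]1=[C:6](C)[CH2:2][O:1][C@H:3](CC(F)F)[CH2:8]1`. On the diene `[CH2:2]=[C:6](C)[C:9](=[CH2:8])OC` a methoxy group stands on C9 and a methyl group on C6, and the open ends are the methylene carbons C8 and C2. The aldehyde brings C3 and O1. Two bonds form, C8-C3 and C2-O1, and a six-membered ring closes. C9-C6 rises to a double bond. C8-C9 drops to a single bond, C6-C2 drops to a single bond and C3-O1 drops to a single bond.

The one change sits on the aldehyde, next to C3. In the fluoro member, `[O:1]=[CH:3]CF`, C3 carries a carbon with one fluorine on it. In the difluoromethyl member, `[O:1]=[CH:3]CC(F)F`, C3 carries a methylene carbon, and the two fluorines stand on the carbon beyond it.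

The forecaster reasoned that the barrier should depend mainly on how strongly the group on C3 pulls on the carbonyl. It argued that such a pull should fade steeply with each bond in between. One fluorine next door was expected to pull harder than two fluorines a carbon away. The forecaster concluded that the fluoro member should have the lower barrier, and it guessed a size for the gap.

What follows is electronic energy at ωB97M-V/def2-TZVP on geometries from B3LYP-D3(BJ)/def2-SVP in the gas phase, with each barrier counted from the separated molecules, wherever nothing else is named. On the order of the two barriers, the blind forecast that the fluoro member would have the lower barrier holds: the barrier in electronic energy above the separated molecules at ωB97M-V/def2-TZVP//B3LYP-D3(BJ)/def2-SVP in the gas phase for the fluoro member, 18.3 kcal/mol, is lower than that for the difluoromethyl member, 20.6 kcal/mol. In the calculation, the barrier in electronic energy above the separated molecules at ωB97M-V/def2-TZVP//B3LYP-D3(BJ)/def2-SVP in the gas phase of the difluoromethyl member lies 2.3 kcal/mol above that of the fluoro member. The blind forecast of 1.2 kcal/mol for the gap by which the fluoro member would lie below the other, both barriers taken in electronic energy above the separated molecules at ωB97M-V/def2-TZVP//B3LYP-D3(BJ)/def2-SVP in the gas phase, came out 1.1 kcal/mol too small, which counts as a hit.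

The change stands beside C3. The bond to ask about to begin with is C8-C3, then C2-O1 at the oxygen. By bond order is meant the Wiberg bond order in the IAO basis, by charge the IAO charge, at B3LYP-D3(BJ)/def2-SVP. Looking at the new bonds, C8-C3 is further along than C2-O1 at the transition state of the difluoromethyl member. At the transition state of the fluoro member, C2-O1 is less advanced than C8-C3. Across the pair, the two members are about the same in the share of its change in bond order that C8-C3 has made, the share of its change in bond order that C2-O1 has made, the charge on C8, the charge on C2, the charge on C3 and the charge on O1, all at the transition state. As for the position along the path, the transition state is central in both members.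

The step ends in the ring drawn as `COC1=C(C)CO[C@H](CC(F)F)C1` for the difluoromethyl member and `COC1=C(C)CO[C@H](CF)C1` for the fluoro member. Over the whole step, the reaction energy in electronic energy between the separate, relaxed molecules of the two sides at ωB97M-V/def2-TZVP//B3LYP-D3(BJ)/def2-SVP in the gas phase for the fluoro member, -26.9 kcal/mol, and that for the difluoromethyl member, -27.6 kcal/mol, are about the same. For the method behind the geometries, the barrier in electronic energy above the separated molecules at B3LYP-D3(BJ)/def2-SVP in the gas phase for the fluoro member, 10.7 kcal/mol, is lower than that for the difluoromethyl member, 14.9 kcal/mol.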